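Question: in the reaction `C[C:6](C)([NH:7][C:2](N)=[CH2:5])[CH3:1]>>C[C:6](C)=[CH2:1].[H]/[N:7]=[C:2](/N)[CH3:5]`, is it the nitrogen atom between the tert-butyl group and the diaminoethene carbon whose charge changes most on the way to the transition state?

Answer. The reactant `C[C:6](C)([NH:7][C:2](N)=[CH2:5])[CH3:1]` is an ethene with a free amino group and a tert-butylamino group on one carbon. It splits into the alkene `C[C:6](C)=[CH2:1]` and the amidine `[H]/[N:7]=[C:2](/N)[CH3:5]`. C5-H1 forms; C1-H1 and C6-N7 break. The reacting atoms close a ring of six atoms at the transition state. In the calculation, at the product end of the path the product molecules lie side by side in one complex.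

The IAO charges on the named atoms, at B3LYP-D3(BJ)/def2-SVP, in e, each at the reactant end of the path, at the transition state and at the product end: H1 0.14, 0.17, 0.14; C1 -0.39, -0.41, -0.34; C6 0.16, 0.13, 0.06; N7 -0.38, -0.51, -0.53; C2 0.22, 0.26, 0.28; C5 -0.46, -0.43, -0.42.

N7 is the nitrogen that joins the quaternary carbon of the tert-butyl group to the amino-bearing carbon of the ethene unit, and among the named atoms N7 has become more negative by 0.13 e on the way to the transition state, more than any other. Signs left aside, there is more charge on the named atoms at the transition state than at the reactant end of the path or at the product end.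

Bond by bond, the Wiberg order (IAO basis, at B3LYP-D3(BJ)/def2-SVP) at the reactant end of the path, the transition state, the product end: C5-H1 0.00, 0.38, 0.95; C1-H1 0.96, 0.52, 0.00; C6-N7 0.95, 0.35, 0.00; C6-C1 0.99, 1.35, 1.90; N7-C2 1.10, 1.45, 1.78; C2-C5 1.73, 1.30, 1.00.

C6-N7 ties the tert-butyl group to its nitrogen, while C5-H1 links the terminal methylene carbon of the ethene unit to the hydrogen that comes from a methyl group; among the bonds that form or break the one furthest along at the transition state is C6-N7, which breaks, at 63% of its change in bond order; the one least far along is C5-H1, which forms, at 40%. H1 lies between the methyl carbon C1 and the methylene carbon C5, and in the mode that belongs to the single imaginary frequency of 1185i cm-1 at the transition state, C1-H1 and C5-H1 have the largest shares of the stretching of the three forming and breaking bonds: 50% and 49%. The Wiberg orders of an atom's own changing bonds, summed at the reactant end of the path, then at the transition state, then at the product end: N7 (C6-N7 and N7-C2): 2.05, 1.80, 1.78, with a value at the transition state that is neither its lowest nor its highest by as much as 0.10.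

For the cleavage of the tert-butylamino group into alkene and amidine the computed path has a 50.8 kcal/mol barrier in electronic energy above the minimum at the reactant end of the path at ωB97M-V/def2-TZVP//B3LYP-D3(BJ)/def2-SVP in the gas phase.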